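Notes to self. The drawing: `CO[c:4]1[cH:6][cH:2]o[cH:1]1.C1COC([CH:5]=[O:9])O1>>CO[C:4]1=[CH:6][C@H:2]2O[C@@H:1]1[C@H:5](C1OCCO1)[O:9]2`.

The methoxy group stands on C4, and C4 is bonded to both C1 and C6. C1 and C2 each carry one hydrogen, and each is bonded to the oxygen of the five-membered ring: C1 is next to the methoxy-bearing carbon, C2 is next to C6. On the other molecule, C5 is the aldehyde carbon. It carries one hydrogen and holds O9 by a double bond, and its remaining bond goes to a ring carbon flanked by the two oxygens of a second five-membered ring.

Reading across the arrow, C1-C5 forms and C2-O9 forms. C5-O9 drops to a single bond, and C4-C6 rises to a double bond, with the methoxy group still on C4.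

The step drawn here, read from left to right, is a hetero-Diels-Alder reaction of a diene with a heterodienophile.

The saddle point and the minima on both sides were optimised at B3LYP-D3(BJ)/def2-SVP in the gas phase. At the saddle point the reacting atoms form a ring of six atoms, and the shape is exo. Every other level in these notes is a single point on those geometries.

Open questions: how high is the barrier at each level, and how far apart do the levels stand? What sign does the reaction energy take at each?

What follows is electronic energy at B3LYP-D3(BJ)/def2-SVP in the gas phase, with each barrier counted from the separated molecules, wherever nothing else is named. The geometry's own level comes out with a barrier of 13.0 kcal/mol in electronic energy above the separated molecules at B3LYP-D3(BJ)/def2-SVP in the gas phase. Next on my list is the same name minus the dispersion term, with a barrier of 19.5 kcal/mol in electronic energy above the separated molecules at B3LYP/def2-SVP//B3LYP-D3(BJ)/def2-SVP in the gas phase. The second single point carries a barrier of 13.0 kcal/mol in electronic energy above the separated molecules at M06-2X/6-31G(d)//B3LYP-D3(BJ)/def2-SVP in the gas phase. The third carries a barrier of 15.9 kcal/mol in electronic energy above the separated molecules at ωB97X-D/6-311+G(d,p)//B3LYP-D3(BJ)/def2-SVP in the gas phase. The fourth carries a barrier of 12.0 kcal/mol in electronic energy above the separated molecules at PBE0-D3(BJ)/def2-TZVP//B3LYP-D3(BJ)/def2-SVP in the gas phase.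

Now the product side, in the same order. The geometry's own level has a reaction energy of -4.4 kcal/mol in electronic energy between the separate, relaxed molecules of the two sides at B3LYP-D3(BJ)/def2-SVP in the gas phase. The name minus the dispersion term has a reaction energy of 1.7 kcal/mol in electronic energy between the separate, relaxed molecules of the two sides at B3LYP/def2-SVP//B3LYP-D3(BJ)/def2-SVP in the gas phase. The second single point has a reaction energy of -12.1 kcal/mol in electronic energy between the separate, relaxed molecules of the two sides at M06-2X/6-31G(d)//B3LYP-D3(BJ)/def2-SVP in the gas phase. The third has a reaction energy of -6.0 kcal/mol in electronic energy between the separate, relaxed molecules of the two sides at ωB97X-D/6-311+G(d,p)//B3LYP-D3(BJ)/def2-SVP in the gas phase. The fourth has a reaction energy of -9.5 kcal/mol in electronic energy between the separate, relaxed molecules of the two sides at PBE0-D3(BJ)/def2-TZVP//B3LYP-D3(BJ)/def2-SVP in the gas phase.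

How far does each barrier stand from the one at the geometry's own level? For the dispersion term, at B3LYP-D3(BJ)/def2-SVP, in electronic energy, the D3(BJ) dispersion term lowers the barrier, counted from the separated molecules, by 6.5 kcal/mol. Next, from B3LYP-D3(BJ)/def2-SVP to M06-2X/6-31G(d)//B3LYP-D3(BJ)/def2-SVP the barrier, counted from the separated molecules, moves by 0.0 kcal/mol: the two values count as about the same; both barriers are in electronic energy in the gas phase. Then, with B3LYP-D3(BJ)/def2-SVP as the reference, ωB97X-D/6-311+G(d,p)//B3LYP-D3(BJ)/def2-SVP gives a barrier, counted from the separated molecules, that is 2.9 kcal/mol higher, in electronic energy in the gas phase.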